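`O=[S@:4]1[O:5][CH2:2][CH:7]=[CH:6][C@@H:3]1c1ccoc1`

C3-S4 and C2-O5 are the two bonds that have to break in `O=[S@:4]1[O:5][CH2:2][CH:7]=[CH:6][C@@H:3]1c1ccoc1>>O=[S:4]=[O:5].c1cc(/[CH:3]=[CH:6]\[CH:7]=[CH2:2])co1`.

As drawn, from left to right, this step is a retro-hetero-Diels-Alder loss of sulfur dioxide from a sultine to a diene.

What does the reactant look like? It is a ring of six atoms, running in turn through S4, O5, C2, C7, C6 and C3 and back to S4. Sulfur and oxygen stand next to each other in this ring, and the other four ring atoms are carbons. The ring holds one carbon-carbon double bond, between C6 and C7. S4 and C3 are both stereocentres as drawn.

What do the two products hold? One is sulfur dioxide, made of S4, O5 and the second oxygen of the reactant. The other is an open chain of four carbons, C3, C6, C7 and C2, with a furan ring at the C3 end. The two molecules share no atom once C3-S4 and C2-O5 are gone.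

Which other bonds change as drawn? C3-C6 rises to a double bond, and C7-C2 rises to a double bond. C6-C7 drops to a single bond. O5-S4 rises to a double bond. Every pair of atoms bonded in the products is already bonded in the reactant, so this step joins no new pair of atoms.

What sits on the reacting atoms? C3 bears one hydrogen and the furan ring, which is attached through a ring carbon that has no bond to the furan oxygen. That ring stays on C3 in the diene, where the double bond between C3 and C6 is drawn cis, with the furan ring and C7 on the same side. C2 is a methylene group bonded to O5 and C7, and it ends up as the terminal methylene of the diene. C6 and C7 each bear one hydrogen. S4 bears a second oxygen by a double bond, outside the ring, and this oxygen takes part in no bond that breaks.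

What shape does the path take at its top? In the calculation, the reacting atoms at the saddle point form a ring of six atoms, and the shape is endo.

At B3LYP-D3(BJ)/def2-SVP in the gas phase: electronic energies, counted from the minimum at the reactant end of the path; a bond's progress is the share made of its change in Wiberg bond order between the path's two ends.

The step has a barrier of 22.2 kcal/mol and a reaction energy of +8.5 kcal/mol.

At the saddle point C3-S4 measures 2.39 Å (bond order 0.34) and C2-O5 measures 1.91 Å (bond order 0.45).

At the saddle point the two breaking bonds have come 57% of their way on the mean; its class, 276 steps computed alike, has a median of 55%, with eight of ten from 53% to 57%: this step lies at the upper edge of that span, within a point of its end.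

These steps split at their median reaction energy, +7.3 kcal/mol: the less uphill half has its saddle points at a median of 54%, the other half at 56%: in this class the bonds have come less far at the saddle points of the less uphill steps; this step is of the more uphill half.

Three classes computed alike, in the order of their median reaction energies, each with that median and with the median of how far the bonds have come at its saddle points: a [4+2] cycloaddition of an alpha-oxoketene with an alkyne to a 4H-pyran-4-one, 292 steps: -58.4 kcal/mol, 24%; a transfer of two hydrogens from an amine borane to a carbonyl group, 235 steps: -17.5 kcal/mol, 38%; this step's class, 276 steps: +7.3 kcal/mol, 55%.

In this step's class the bonds have come within 2 points of the class's median in eight of ten or more of the steps: so much to allow for on a next step of the class; less far the less uphill that next step is.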